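`C[C:4]#[C:9]C.Fc1c(F)c(F)c([S:8][OH:3])c(F)c1F>>C/[CH:4]=[C:9](\C)[S@:8](c1c(F)c(F)c(F)c(F)c1F)=[O:3]`

`C[C:4]#[C:9]C.C1CC1[S:8][OH:3]>>C/[CH:4]=[C:9](\C)[S@@:8](C1CC1)=[O:3]`

The two reactions drawn here belong to one class: read from left to right, each is a syn addition of a sulfenic acid to an alkyne over five centres, giving the vinyl sulfoxide.

In both reactions the alkyne partner is the same molecule: a chain of four carbons whose two central atoms, C4 and C9, are joined by the triple bond, with one methyl group on each. The sulfenic acid partner has the same reacting unit in both reactions: a sulfur, S8, bonded to an oxygen, O3, which carries H3. Two bonds form, C4-H3 and C9-S8, and one breaks, O3-H3. H3 thus passes from O3 to C4, and S8 attaches to C9. C4-C9, a triple bond in the alkyne, is a double bond in the product. The sulfur-oxygen bond, drawn single in the acid, is drawn double in the product.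

The one group that differs is the substituent on S8, an atom that gains a bond in the reaction. The group stands directly on that reacting atom, and its own bond to S8 stays in place. The pentafluorophenyl member carries a six-membered carbon ring, bound through one ring carbon, with a fluorine on each of the other five ring carbons. The cyclopropyl member carries a saturated three-membered carbon ring, also bound through one ring carbon. In each product C4 bears the former H3 and a methyl group, C9 bears a methyl group and S8, and S8 bears O3 and the varied group.

The energies at both levels rest on the geometries optimised at B3LYP-D3(BJ)/def2-SVP; the numbers compared are electronic energies in the gas phase; at 1.0 kcal/mol or less a gap counts as too close to call; the two barriers have the same kind of zero: the separated molecules. For the pentafluorophenyl member the barrier at B3LYP-D3(BJ)/def2-SVP is 12.9 kcal/mol, for the cyclopropyl member it is 12.2 kcal/mol; with 0.7 kcal/mol between the two, the barriers are too close to call. The pentafluorophenyl member's barrier stands at 19.2 kcal/mol and the cyclopropyl member's at 17.8 kcal/mol at ωB97M-V/def2-TZVP; the cyclopropyl member's is the lower by 1.4 kcal/mol. The change from B3LYP-D3(BJ)/def2-SVP to ωB97M-V/def2-TZVP moves the pentafluorophenyl member's barrier by +6.3 kcal/mol and the cyclopropyl member's by +5.6 kcal/mol; with its sign, as the cyclopropyl member's barrier less the pentafluorophenyl member's, the gap reads -0.7 kcal/mol and then -1.4 kcal/mol: a move of 0.7 kcal/mol. Among 212 counted pairs that 169 reactions of the class form, a barrier's move has a median size of 6.2 kcal/mol, a gap's move one of 0.3 kcal/mol, and eight of ten gaps move by no more than 0.6 kcal/mol; among the 99 pairs with a called gap at B3LYP-D3(BJ)/def2-SVP the order is the same at ωB97M-V/def2-TZVP for 91, the other way round for none and too close to call for 8; the count takes in this pair too. If a further pair of this class is in question, the estimate of the gap at ωB97M-V/def2-TZVP is the gap at B3LYP-D3(BJ)/def2-SVP, to within 0.6 kcal/mol in eight cases of ten; the barriers themselves move at least twice as far: 6.2 kcal/mol in the median against 0.3 kcal/mol; what is counted is what the change of level does to a pair's gap, not the error of either level. With 0.7 kcal/mol, the move of this pair's gap lies beyond the allowance of 0.6 kcal/mol; too close to call at B3LYP-D3(BJ)/def2-SVP, the pair's order is called at ωB97M-V/def2-TZVP: the cyclopropyl member has the lower barrier.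

How often such an estimate holds was counted on some computed cases of the class; for further cases it may hold less often.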